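Two bonds have to go in `O=C[C:1]1=[CH:6][CH2:9][O:2][S@:5](=O)[CH2:3]1>>O=C[C:1]([CH:6]=[CH2:9])=[CH2:3].O=[S:5]=[O:2]`: C3-S5 breaks and C9-O2 breaks. What gets made is double bonds. C3-C1 rises to a double bond, C6-C9 rises to a double bond and O2-S5 rises to a double bond. C1-C6 drops to a single bond. The ring of the starting material has six atoms, with sulfur at S5, and the aldehyde group stands on C1 on both sides of the arrow. One molecule goes in and two come out: the diene `C=CC(=C)C=O` and sulfur dioxide, `O=S=O`. The step drawn here, read from left to right, is a retro-hetero-Diels-Alder loss of sulfur dioxide from a sultine to a diene.

Someone planning a route wants one figure for how hard this step is. How high is the saddle point above the sultine? When a person quotes that figure, which energy do they mean, and how far does it move if the energy is counted another way or the method is changed?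

What follows is electronic energy at ωB97M-V/def2-TZVP on geometries from B3LYP-D3(BJ)/def2-SVP in the gas phase wherever nothing else is named, with each barrier counted from the reactant at its lowest located minimum. On that footing the step carries a barrier in electronic energy above the reactant at its lowest located minimum at ωB97M-V/def2-TZVP//B3LYP-D3(BJ)/def2-SVP in the gas phase that comes to 30.4 kcal/mol.

That is the bare figure, and the next few belong to the same saddle point on the same geometries. Put in zero-point energy and the step shows a barrier in electronic energy with zero-point energy above the reactant at its lowest located minimum at ωB97M-V/def2-TZVP//B3LYP-D3(BJ)/def2-SVP in the gas phase that comes to 28.3 kcal/mol. Counted as enthalpy, the same saddle point has a barrier in enthalpy above the reactant at its lowest located minimum at ωB97M-V/def2-TZVP//B3LYP-D3(BJ)/def2-SVP in the gas phase that comes to 28.6 kcal/mol. As a free energy, it has a barrier in free energy (harmonic, 1 atm) above the reactant at its lowest located minimum at ωB97M-V/def2-TZVP//B3LYP-D3(BJ)/def2-SVP in the gas phase that comes to 27.9 kcal/mol. The low modes get their own treatment in the next figure, a barrier in free energy (low modes after Grimme, 1 atm) above the reactant at its lowest located minimum at ωB97M-V/def2-TZVP//B3LYP-D3(BJ)/def2-SVP in the gas phase that comes to 28.0 kcal/mol. The standard state of a free energy for a dissolved species is the fixed reference concentration at which that species is taken to stand. On that molar footing the step has a barrier in free energy (harmonic, 1 M) above the reactant at its lowest located minimum at ωB97M-V/def2-TZVP//B3LYP-D3(BJ)/def2-SVP in the gas phase that comes to 27.9 kcal/mol. Last in the line comes a barrier in free energy (low modes after Grimme, 1 M) above the reactant at its lowest located minimum at ωB97M-V/def2-TZVP//B3LYP-D3(BJ)/def2-SVP in the gas phase that comes to 28.0 kcal/mol.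

Now keep the geometries and change only the method used for the energy. On the geometries optimised at B3LYP-D3(BJ)/def2-SVP, the saddle point's and those of the minima on both sides, the barrier in electronic energy above the reactant at its lowest located minimum in the gas phase comes to 25.2 kcal/mol at B3LYP-D3(BJ)/def2-SVP, 24.3 kcal/mol at B3LYP/6-31G(d), 27.2 kcal/mol at PBE0-D3(BJ)/def2-TZVP, 29.2 kcal/mol at ωB97X-D/def2-TZVP and 30.4 kcal/mol at ωB97M-V/def2-TZVP. Measured against the level of the geometries, going from B3LYP-D3(BJ)/def2-SVP to B3LYP/6-31G(d)//B3LYP-D3(BJ)/def2-SVP, in electronic energy in the gas phase, moves the barrier, counted from the reactant at its lowest located minimum, by 0.9 kcal/mol, which counts as about the same. Next in the comparison, going from B3LYP-D3(BJ)/def2-SVP to PBE0-D3(BJ)/def2-TZVP//B3LYP-D3(BJ)/def2-SVP, in electronic energy in the gas phase, raises the barrier, counted from the reactant at its lowest located minimum, by 2.0 kcal/mol. The same comparison continues: going from B3LYP-D3(BJ)/def2-SVP to ωB97X-D/def2-TZVP//B3LYP-D3(BJ)/def2-SVP, in electronic energy in the gas phase, raises the barrier, counted from the reactant at its lowest located minimum, by 4.0 kcal/mol.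

Where does the step lead once the sulfur dioxide has left? The step ends with a 14.3 kcal/mol reaction energy in electronic energy between the minima at the two ends of the path at B3LYP-D3(BJ)/def2-SVP in the gas phase. The path closes on a 10.7 kcal/mol reaction energy in electronic energy between the minima at the two ends of the path at ωB97M-V/def2-TZVP//B3LYP-D3(BJ)/def2-SVP in the gas phase. The transition state computed for this step is the exo one; the endo one lies lower in energy.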